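Read from `n1n[nH]nc1[C@@H]1CCCN1S(c1cc(cc(Cl)[c:1]1[O-:2])Cl)(=O)=O.[CH2:7](c1ccc(cc1)F)[Br:4]>>c1c(F)ccc(c1)[CH2:7][O:2][c:1]1c(Cl)cc(cc1S(=O)(=O)N1[C@@H](CCC1)c1n[nH]nn1)Cl.[Br-:4]`, O2-C7 forms and C7-Br4 breaks. What happens here is a displacement of halide from an alkyl halide by an aryloxide. In the substrate, O2 bears the formal negative charge and is bonded to C1 of a benzene ring. The two ring carbons next to C1 carry a chlorine and a sulfonyl group, and a second chlorine stands para to C1. The sulfur of the sulfonyl group is joined to the nitrogen of a saturated five-membered ring, which in turn bears a five-membered ring of one carbon and four nitrogens. In the fluorobenzyl bromide, C7 is a methylene carbon between the bromine and a benzene ring with fluorine para to it.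

Two reference lengths frame the question: a C7-Br4 distance of 1.98 Å at the reactant end of the path and an O2-C7 distance of 1.46 Å at the product end of the path. What do the two bonds look like at the saddle point, and how close to a line do O2, C7 and Br4 stand? The computed structure has 1.91 Å for O2-C7 and 2.69 Å for C7-Br4 in the transition state, with an angle O2-C7-Br4 of 161° at the transition state. How much bonding does each of them carry there? In what comes next, Wiberg bond orders and charges are those of GFN2-xTB. The computation finds O2-C7 with a bond order of 0.39 at the saddle point and C7-Br4 with a bond order of 0.35. O2 is bonded to C1 on both sides of the drawn reaction, and this bond appears as C1-O2 with a bond order of 1.28. Which partner gives electrons? Here the substrate has given up charge at the saddle point, and the fluorobenzyl bromide has taken up charge at the transition state.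

The source of both energies and geometries is OrbMol v2, a neural network potential. Turning to energies, the scale is gas-phase free energy (1 atm, 298 K, low modes after Grimme), from the partners' complex, save where noted. How high is the step? The calculation returns a barrier of 21.3 kcal/mol. The path was followed from one initial conformer. The potential was fitted to ωB97M-V/def2-TZVPD.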